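`C[C@:9]1(c2cccc(Cl)c2)[CH2:2][C:1](=O)[O:8]1`

C2-C9 and O8-C1 are the two bonds to break in `C[C@:9]1(c2cccc(Cl)c2)[CH2:2][C:1](=O)[O:8]1>>C[C:9](c1cccc(Cl)c1)=[O:8].O=[C:1]=[CH2:2]`.

As drawn, from left to right, this step is a [2+2] cycloreversion of a beta-lactone to a ketene and a carbonyl compound.

Left side: one molecule, `C[C@]1(c2cccc(Cl)c2)CC(=O)O1`, a lactone with a four-membered ring. Reading the labels in `C[C@:9]1(c2cccc(Cl)c2)[CH2:2][C:1](=O)[O:8]1`, the ring runs from C9 to C2, on to C1, on to O8 and back to C9. C1 is the lactone carbonyl carbon and O8 is the ring oxygen. C2 is a methylene carbon. C9 is a quaternary stereocentre, and it carries a methyl group and a phenyl ring with chlorine meta to the point of attachment.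

Right side: two molecules. One is the ketone `C[C:9](c1cccc(Cl)c1)=[O:8]`, where C9 is now the carbonyl carbon and O8 its oxygen. C9 is no longer a stereocentre here. The other is ketene, `O=[C:1]=[CH2:2]`, with C2 as the methylene end and C1 as the middle carbon.

C2-C9 breaks, which separates the methylene carbon from the quaternary carbon. O8-C1 breaks too, which separates the ring oxygen from the carbonyl carbon. No bond appears between atoms that were unbonded on the left. The new features on the right are two double bonds between atoms already joined: C2-C1 rises to a double bond, and C9-O8 rises to a double bond.

Geometries, harmonic frequencies and energies are all computed at B3LYP-D3(BJ)/def2-SVP in the gas phase; both reaction energies are taken between the separate, relaxed molecules of the two sides, the reactant side's energy being taken off the product side's; throughout this class one molecule becomes two; 298.15 K, every species an ideal gas at 1 atm.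

This step has an electronic reaction energy of 25.6 kcal/mol; in free energy it stands at 8.6 kcal/mol: a correction of -17.0 kcal/mol.

One molecule ends as two, so vibration has turned into free motion: the entropy term alone comes to -13.5 kcal/mol; the rest of the correction, -3.5 kcal/mol, is zero-point energy and thermal enthalpy.

Over all 8,144 computed steps in which one molecule becomes two, whatever their class, none larger than 24 non-hydrogen atoms, -15.1 kcal/mol is the median correction, and from -17.1 kcal/mol to -13.3 kcal/mol lie four in five; a step of an unknown class can go by this: take 15.1 kcal/mol off its electronic reaction energy, give or take 2.0 kcal/mol. That margin comes from the steps counted, most of which lose a small molecule, and does not hold for every class: many steps that split a molecule take off about 18 kcal/mol.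

Counting this class alone, 167 steps give a median correction of -17.5 kcal/mol, four in five between -18.4 kcal/mol and -16.9 kcal/mol; this step's own correction lies inside that range.

The class's rule gives a further step's reaction energy in free energy as its electronic reaction energy less 17.5 kcal/mol, give or take 0.9 kcal/mol, that range's farthest reach from its median; the margins told here describe the correction's spread, not the reaction energy's accuracy.

On this step the coarser rule gives 10.5 kcal/mol against 8.6 kcal/mol computed: 1.9 kcal/mol apart, inside the coarser rule's margin of 2.0 kcal/mol.

With the class known, 25.6 kcal/mol less 17.5 kcal/mol comes to 8.1 kcal/mol, which leaves 0.5 kcal/mol to the computed 8.6 kcal/mol, inside the class's margin of 0.9 kcal/mol; the nearer estimate is the class's.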